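On seeing the two molecules, the forecaster thought of an alkoxy group handed from one carbon to another. The drawn structures say what has to happen. In `C[O:1][CH2:7]N` the methoxy oxygen O1 is bonded to C7, a methylene carbon that also carries an amino group. In `C[CH:9]=[O:5]` the carbon C9 is double-bonded to O5 and bears a methyl group. In the product `C[O:1][C@@H:9](C)[O:5][CH2:7]N` O1 sits on C9 and O5 sits on C7. The reacting atoms C7, O1, C9 and O5 close a ring of four atoms at the transition state.

What would such a ring look like? The forecaster reasoned that the nitrogen lone pair on the neighbour of C7 would push toward that carbon as its bond to the methoxy oxygen stretched. It reasoned that this help would let the cleavage proceed without complete rupture. To the forecaster, the flattened carbon could then be approached by the aldehyde oxygen from a distance. Both bonds at C7 were therefore expected to be stretched to alike values, with the breaking one expected a little shorter than the forming one.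

Where on the path would the saddle point lie? The forecaster argued that forward and reverse reaction are of the same kind (mistakenly, as overall one is an addition and the other an elimination) and that the energy change should be small. It concluded that the transition state should sit in the middle of the path.

How high would the barrier be? The forecaster judged that a four-membered ring with separated charge and no surrounding medium should be costly. It thought that the assistance from nitrogen would keep the cost under that of an exchange lacking such help.

Now to the calculation, beginning with names: partner A is `C[CH:9]=[O:5]`, which bears O5 and C9, and partner B is `C[O:1][CH2:7]N`, which bears O1 and C7.

How long is the breaking bond of partner B at the saddle point? The path starts with C7-O1 measuring 1.44 Å at the reactant end of the path, and the optimised saddle point has C7-O1 measuring 2.41 Å at the transition state. The forecast of 2.05 Å for C7-O1 is 0.36 Å shorter than the calculated value.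

How close has the aldehyde oxygen come to the same carbon? The same geometry shows C7-O5 measuring 2.40 Å, against C7-O5 measuring 1.44 Å at the product end of the path. On this second distance, the blind forecast of 2.10 Å for C7-O5 at the transition state is 0.30 Å shorter than the calculated value.

How do the two contacts of C7 stand to each other, and what of the third bond? In the computed structure C7-O5 at the transition state, 2.40 Å, and C7-O1, 2.41 Å, are about the same. The bond from the methoxy oxygen to the aldehyde carbon appears as O1-C9 measuring 1.53 Å at the transition state.

How far has each bond come? A convention is needed for that: bond orders are Wiberg bond orders in the IAO basis and charges are IAO charges. By this count C7-O1 has covered 83% of the way to its product bond order at the transition state, and O1-C9 has covered 79% of the way to its product bond order. For the remaining new bond, C7-O5 has covered 23% of the way to its product bond order. The carbonyl bond is found as C9-O5 with a bond order of 1.26. Averaged, the three forming and breaking bonds have made 62% of their change in bond order on average. As to the place of the saddle point on the path, the blind forecast that the transition state would be central does not hold: this is a late transition state.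

What is the sequence of events? The path has a single stage. Within it, along the path C7-O1 changes before C7-O5, and along the path O1-C9 changes before C7-O5.

What does the ring cost? The energies need their convention as well: barriers are counted from the separated molecules; unless something else is named they are given in electronic energy, in the gas phase, at B3LYP-D3(BJ)/def2-SVP. Bending the two molecules into their shapes at the saddle point is unequally expensive: the electronic distortion energy of partner A at B3LYP-D3(BJ)/def2-SVP in the gas phase, 27.5 kcal/mol, is smaller than that of partner B, 61.1 kcal/mol. Set against this cost is an electronic interaction energy of -47.9 kcal/mol between the two distorted partners at the transition state at B3LYP-D3(BJ)/def2-SVP in the gas phase. The calculation arrives at a barrier in electronic energy above the separated molecules at B3LYP-D3(BJ)/def2-SVP in the gas phase that comes to 40.6 kcal/mol. The blind forecast of 30.0 kcal/mol for the barrier in electronic energy above the separated molecules at B3LYP-D3(BJ)/def2-SVP in the gas phase lies 10.6 kcal/mol under the calculated value.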